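`CS[C:3](=[S:7])[O:5][C:8](C)(C)[CH2:9]c1ccco1`

Take the starting structure as drawn: `CS[C:3](=[S:7])[O:5][C@@:8](C)(Cc1ccco1)[CH3:6]`. C8 carries O5, two methyl groups and a methylene group, and that methylene group bears a furan ring. O5 joins C8 to C3, and C3 carries the doubly bonded S7 and a methylthio group. The open question is which neighbour of C8 gives up a hydrogen to S7: a methyl carbon, labelled C6, or the methylene carbon, labelled C9.

What does each choice commit the atoms to? The methyl hydrogen path is drawn as `CS[C:3](=[S:7])[O:5][C@@:8](C)(Cc1ccco1)[CH3:6]>>CS[C:3]([SH:7])=[O:5].C[C:8](Cc1ccco1)=[CH2:6]`. The methylene hydrogen path is drawn as `CS[C:3](=[S:7])[O:5][C:8](C)(C)[CH2:9]c1ccco1>>CS[C:3]([SH:7])=[O:5].C[C:8](C)=[CH:9]c1ccco1`. On the methyl hydrogen path H6-S7 forms, H6-C6 and C8-O5 break, and C6-C8 rises to a double bond. On the methylene hydrogen path H9-S7 forms, H9-C9 and C8-O5 break, and C9-C8 rises to a double bond. On each path O5-C3 rises to a double bond and C3-S7 drops to a single bond, giving `CSC(=O)S`. The alkenes differ: `C=C(C)Cc1ccco1` has a terminal double bond, and `CC(C)=Cc1ccco1` has its double bond next to the furan ring. At each transition state the reacting atoms form a ring of six atoms.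

The forecaster reasoned that the furan ring on C9 would help the forming double bond and any slight negative charge on that carbon. It expected no such help at the methyl carbon C6. It thought that bringing the furan ring close to a methyl group on C8 would cost something. The forecaster judged that these effects would partly cancel, and that the conjugated product would also help the methylene hydrogen path. The forecaster expected that the methylene hydrogen path would have the lower barrier.

The setting, unless another is named: electronic energy, ωB97M-V/def2-TZVP//B3LYP-D3(BJ)/def2-SVP, the gas phase, with a barrier measured from the reactant at its lowest located minimum. On the barriers, the blind forecast that the methylene hydrogen path would have the lower barrier does not hold: the barrier in electronic energy above the reactant at its lowest located minimum at ωB97M-V/def2-TZVP//B3LYP-D3(BJ)/def2-SVP in the gas phase on the methyl hydrogen path, 35.7 kcal/mol, and that on the methylene hydrogen path, 36.6 kcal/mol, are about the same.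

Two numbers alone leave the atoms out of sight, so what do the two saddle points look like? The methyl hydrogen path has lengths of 1.89 Å for H6-S7 and 1.21 Å for H6-C6 and 2.20 Å for C8-O5 at the transition state of the methyl hydrogen path. The methylene hydrogen path comes to lengths of 1.80 Å for H9-S7 and 1.25 Å for H9-C9 and 2.21 Å for C8-O5 at the transition state of the methylene hydrogen path. Distances need a companion measure, and the bond orders are of Wiberg's kind, in the IAO basis, at B3LYP-D3(BJ)/def2-SVP. How far have the bonds got? The three forming and breaking bonds have made 45% of their change in bond order on average at the transition state of the methyl hydrogen path. The three forming and breaking bonds have made 50% of their change in bond order on average at the transition state of the methylene hydrogen path.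

With both saddle points in view, what separates their barriers? The barrier in electronic energy above the reactant at its lowest located minimum at ωB97M-V/def2-TZVP//B3LYP-D3(BJ)/def2-SVP in the gas phase of the methylene hydrogen path and that of the methyl hydrogen path lie 0.9 kcal/mol apart, which counts as about the same. Can the fork be settled on these figures? The methyl hydrogen path and the methylene hydrogen path lie too close to name a winner.

A sceptic still wants to see the saddle points compared, one question at a time. Where does each sit along its path? The transition state is central in both paths. How evenly do the bonds change? The synchronicity at the transition state of the methyl hydrogen path, 0.67, is smaller than that at the transition state of the methylene hydrogen path, 0.74. Where does the breaking carbon-oxygen bond stand against the two bonds to hydrogen? At the transition state of the methyl hydrogen path, H6-S7 is less advanced than C8-O5, and C8-O5 is further along than H6-C6 at the transition state of the methyl hydrogen path. The same question goes to the other path: at the transition state of the methylene hydrogen path, H9-S7 is less advanced than C8-O5, and C8-O5 is further along than H9-C9 at the transition state of the methylene hydrogen path. Does the stretched bond itself tell the two apart? C8-O5 at the transition state of the methyl hydrogen path, 2.20 Å, and that bond at the transition state of the methylene hydrogen path, 2.21 Å, are about the same.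

Two questions remain. What does the functional used for the geometries give for the barriers? The barrier in electronic energy above the reactant at its lowest located minimum at B3LYP-D3(BJ)/def2-SVP in the gas phase on the methylene hydrogen path, 30.9 kcal/mol, is higher than that on the methyl hydrogen path, 29.5 kcal/mol. And where do the two sides end up, once the molecules have separated and relaxed? The reaction energy in electronic energy between the separate, relaxed molecules of the two sides at ωB97M-V/def2-TZVP//B3LYP-D3(BJ)/def2-SVP in the gas phase on the methyl hydrogen path, 14.3 kcal/mol, is higher than that on the methylene hydrogen path, 11.4 kcal/mol.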